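You are in the forecaster's seat today: you see the structures and the bonds that change, and you see no number of the calculation. Here is the reaction as drawn: `COc1cccc([NH2+:7][BH3-:5])c1.FC[CH:6]=[O:8]>>COc1cccc([NH:7][BH2:5])c1.FC[CH2:6][OH:8]`. As drawn, from left to right, this step is a transfer of two hydrogens from an amine borane to a carbonyl group. Partner A is `[BH3-:5][NH2+:7]c1cccc(OC)c1`, which bears H7, B5, N7 and H5, and partner B is `[O:8]=[CH:6]CF`, which bears C6 and O8.

Read the drawing with me. What does partner A carry? H7 sits on N7, H5 sits on B5, and N7 also bears an aryl ring with a methoxy group in the meta position. In partner B, C6 is the aldehyde carbon, double-bonded to O8, and it bears a fluoromethyl group. Which bonds change? H7-N7 and B5-H5 break, H7-O8 and H5-C6 form, and C6-O8 drops to a single bond.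

Now reason as the forecaster did. What would the substituents do? The forecaster reasoned that the aryl ring would make H7 more acidic. The forecaster expected the fluoromethyl group to make C6 a better acceptor for the hydride on B5. The forecaster also expected O8 to be slightly less basic, which should slow the capture of H7. The forecaster concluded that the barrier should lie below that of an alkyl amine borane with a plain aldehyde. And the shape of the transition state? The forecaster assumed that H5 would move first and that H7 would stay fairly close to N7. H7-N7 should then be only modestly stretched, and H7-O8 should still be long. The forecaster concluded that the advanced hydride and the lagging proton would average out to a transition state near the middle of the path.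

Now the calculation. How does the path run? The path runs in one stage. How high is the climb? Energies are given in electronic energy at ωB97M-V/def2-TZVP//B3LYP-D3(BJ)/def2-SVP in the gas phase and a barrier is counted from the complex of the two partners, unless something else is named. With the saddle point and the minima on both sides kept as optimised at B3LYP-D3(BJ)/def2-SVP, the barrier in electronic energy above the complex of the two partners in the gas phase comes to 6.9 kcal/mol at B3LYP-D3(BJ)/def2-SVP, 8.8 kcal/mol at B3LYP-D3(BJ)/def2-TZVP, 10.3 kcal/mol at M06-2X/6-31G(d), 4.2 kcal/mol at PBE0-D3(BJ)/def2-SVP and 11.7 kcal/mol at ωB97M-V/def2-TZVP. The blind forecast of 20.0 kcal/mol for the barrier in electronic energy above the complex of the two partners at ωB97M-V/def2-TZVP//B3LYP-D3(BJ)/def2-SVP in the gas phase proved 8.3 kcal/mol too high. And the whole step? The calculation arrives at a reaction energy of -24.9 kcal/mol at ωB97M-V/def2-TZVP//B3LYP-D3(BJ)/def2-SVP in the gas phase, in electronic energy, between the minima at the two ends of the path.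

What do the partners pay to reach the shape they have at the top? The electronic distortion energy of partner A at B3LYP-D3(BJ)/def2-SVP in the gas phase, 16.4 kcal/mol, is larger than that of partner B, 12.7 kcal/mol. Once they are in that shape, the calculation has an electronic interaction energy of -34.4 kcal/mol between the two distorted partners at the transition state at B3LYP-D3(BJ)/def2-SVP in the gas phase. And the orbitals of the separate partners? The gap from the HOMO of partner B to the LUMO of partner A at B3LYP-D3(BJ)/def2-SVP, 6.8 eV, is larger than the gap from the HOMO of partner A to the LUMO of partner B at B3LYP-D3(BJ)/def2-SVP, 5.2 eV.

Now the lengths. Take H7 on N7: the path opens with an H7-N7 distance of 1.03 Å at the reactant end of the path and reaches an H7-N7 distance of 1.12 Å at the transition state. The forecast of 1.15 Å for H7-N7 proved 0.03 Å too long, which counts as a hit. On the oxygen side, the optimised structures give an H7-O8 distance of 0.97 Å at the product end of the path and an H7-O8 distance of 1.42 Å at the transition state. The forecast of 1.45 Å for H7-O8 proved 0.03 Å too long, which counts as a hit. The other hydrogen travels from a B5-H5 distance of 1.23 Å at the reactant end of the path to a B5-H5 distance of 1.35 Å at the transition state. Its new partner C6 shows an H5-C6 distance of 1.40 Å.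

Charges are IAO charges and bond orders are Wiberg bond orders in the IAO basis, at B3LYP-D3(BJ)/def2-SVP. How far has each bond come? The calculation places H7-N7 with a bond order of 0.64 at the transition state beside H7-O8 with a bond order of 0.25. Around H5 stand B5-H5 with a bond order of 0.53 and H5-C6 with a bond order of 0.40. H7-N7 stands at 24% of its change in bond order, and H7-O8 stands at 25% of its change in bond order. B5-H5 stands at 45% of its change in bond order, and H5-C6 stands at 43% of its change in bond order. On average the four forming and breaking bonds stand at 34% of their change in bond order. The blind forecast that the transition state would be central does not hold: the saddle point is early.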